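Which bonds change in the reaction `CC[CH:1]=[N+:9]=[N-:7].COB(OC)[C:2]#[CH:5]>>CC[C@@H:1]1[N:9]=[N:7][C:2](B(OC)OC)=[CH:5]1`, and how high is its barrier?

Two bonds have to be made, C1-C5 and N7-C2, and no bond has to be broken outright. C1-N9 is a double bond in the diazo compound and drops to a single bond in the product. C5-C2 is the triple bond of the alkyne and is a double bond in the product. N9-N7 is drawn double on both sides of the arrow.

Now the partners. The diazo compound is a chain of three atoms: C1 carries the ethyl group and one hydrogen, N9 in the middle carries the formal positive charge, and N7 at the end carries the formal negative charge. The alkyne offers two carbons: C5 carries a hydrogen, and C2 carries the boron atom with its two methoxy groups. The ends of the chain are C1 and N7, and the ends of the triple bond are C5 and C2. The drawn product joins C1 to the hydrogen-bearing C5 and N7 to the boron-bearing C2.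

Reading round the product, the ring runs C1, N9, N7, C2, C5 and back to C1: five atoms, three from the diazo compound and two from the alkyne. The ethyl group and the boron atom with its methoxy groups keep their places on C1 and C2. C1 now holds four different groups, hydrogen, ethyl, N9 and C5, and is a stereocentre. The drawn product bears no formal charges. At the saddle point the reacting atoms form a ring of five atoms.

What remains is the barrier to that saddle point.

No structure was relaxed in a solvent: each number there rests on single points at the gas-phase geometries and is set against the gas phase; energies are electronic, at B3LYP-D3(BJ)/def2-SVP, the barrier counted from the complex of the two partners; 0.5 kcal/mol or less counts as about the same.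

The calculation gives the addition a barrier of 12.6 kcal/mol in the gas phase.

In acetonitrile the conductor-like model lowers the barrier by 1.6 kcal/mol and SMD lowers it by 1.7 kcal/mol.

In toluene the conductor-like model lowers the barrier by 0.8 kcal/mol and SMD lowers it by 0.8 kcal/mol.

Of the two solvents in the conductor-like model, acetonitrile gives the lower barrier, by 0.8 kcal/mol.

The charges are IAO charges.

The labelled atoms are C1, N9 and N7 of the diazo compound and C2 and C5 of the alkyne; at them C1-C5 and N7-C2 form, C1-N9 drops to a single bond, C5-C2 passes from a triple to a double bond, and N9-N7 is drawn double on both sides.

Signs aside, the labelled atoms bear 0.21 e less charge at the transition state than at the reactant end of the path.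

In every 100 steps computed alike whose labelled atoms bear over 0.10 e less charge, signs aside, at the transition state, acetonitrile in the conductor-like model lowers the barrier in 31, raises it in 34 and leaves it about the same in 35: this step belongs to the 31 with the lower barrier; in SMD acetonitrile lowers this step's barrier.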